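`CC(=O)[C:9]#[N+:4][O-:7].CO/[CH:3]=[CH:1]/[N+](=O)[O-]`

On seeing the two structures, the forecaster thought of a dipole adding across a polarised alkene to close a five-membered ring of carbon, nitrogen and oxygen. It reasoned, mistakenly, that the methoxy group should enrich C3 and that the nitro group should deplete C1, whereas by resonance methoxy enriches C1 and nitro depletes C3. The forecaster pictured C9 as the electrophilic end of the dipole, depleted further by its acetyl neighbour, and it thought of O7 as the nucleophilic end.

What barrier would go with that? The forecaster argued that the acetyl group should bring down the acceptor orbital of the dipole and that the push-pull alkene should be very reactive. A climb well below that of an unactivated case was expected, counted from the complex.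

Which of the new bonds would be further on? From its mistaken picture of the alkene, the forecaster judged the pairing of C9 with C3 to be the strongest match, so that bond was expected to be the more advanced. It reasoned that O7 and C1 should engage only weakly at the start, so this contact was expected to stay the longer one. The forecaster concluded that a low barrier and one still long contact should place the saddle point early.

Now the molecules by name: partner A is `CC(=O)[C:9]#[N+:4][O-:7]`, which bears N4, O7 and C9, and partner B is `CO/[CH:3]=[CH:1]/[N+](=O)[O-]`, which bears C1 and C3. As drawn, C9-C3 forms and O7-C1 forms, the triple bond C9-N4 drops to a double bond, and the double bond C3-C1 drops to a single bond. The whole change is `CC(=O)[C:9]#[N+:4][O-:7].CO/[CH:3]=[CH:1]/[N+](=O)[O-]>>CO[C@H:3]1[C:9](C(C)=O)=[N:4][O:7][C@@H:1]1[N+](=O)[O-]`, and at the saddle point the reacting atoms form a ring of five.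

How close have the carbons come? The optimised saddle point has C9-C3 measuring 2.03 Å at the transition state, against C9-C3 measuring 1.52 Å at the product end of the path. The blind forecast of 2.15 Å for C9-C3 at the transition state was 0.12 Å too long, which counts as a hit.

And the oxygen end? There the same structure shows O7-C1 measuring 2.29 Å, while the ring once closed has O7-C1 measuring 1.41 Å at the product end of the path. On this second distance, the blind forecast of 2.55 Å for O7-C1 at the transition state was 0.26 Å too long.

How far along are the bonds themselves? A word on terms: by bond order is meant the Wiberg bond order in the IAO basis, by charge the IAO charge, at B3LYP-D3(BJ)/def2-SVP. In the calculation, C9-C3 has made 42% of its change in bond order at the transition state, and O7-C1 has made 23% of its change in bond order. On average the two forming bonds stand at 33% of their change in bond order. As to where the saddle point lies on the path, the blind forecast that the transition state would be early holds: the saddle point is early.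

What does it cost to bring the two molecules into that shape? For the energies, what follows is electronic energy at ωB97M-V/def2-TZVP on geometries from B3LYP-D3(BJ)/def2-SVP in the gas phase wherever nothing else is named, with each barrier counted from the complex of the two partners. Splitting the climb into its parts, the 22.4 kcal/mol of electronic energy to distort partner A, the 9.7 kcal/mol of electronic energy to distort partner B and the electronic interaction energy of -19.4 kcal/mol between them add up to the barrier of 12.7 kcal/mol in electronic energy above the separated molecules at B3LYP-D3(BJ)/def2-SVP in the gas phase. Between the two molecules, the electronic distortion energy of partner B at B3LYP-D3(BJ)/def2-SVP in the gas phase, 9.7 kcal/mol, is smaller than that of partner A, 22.4 kcal/mol.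

How high, finally, is the climb from the complex? The product side lies at a -31.1 kcal/mol reaction energy in electronic energy between the minima at the two ends of the path at ωB97M-V/def2-TZVP//B3LYP-D3(BJ)/def2-SVP in the gas phase. The saddle point stands at a barrier of 26.2 kcal/mol in electronic energy above the complex of the two partners at ωB97M-V/def2-TZVP//B3LYP-D3(BJ)/def2-SVP in the gas phase. The blind forecast of 9.0 kcal/mol for the barrier in electronic energy above the complex of the two partners at ωB97M-V/def2-TZVP//B3LYP-D3(BJ)/def2-SVP in the gas phase was 17.2 kcal/mol too low.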